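We put the step on the board and read it from left to right: `C/[N:1]=[N+:4](\C)[N-:3]c1cc(F)cc(F)c1.Br[C:7]#[CH:6]>>C[N:1]1[N:4](C)[N:3](c2cc(F)cc(F)c2)[CH:6]=[C:7]1Br`.

On first sight of these structures the forecaster reasoned that the difluorophenyl group should pull the lone-pair density of N3 into the arene. That would leave N3 the weaker nucleophile of the two end nitrogens. The forecaster expected N1 with its single methyl group to be the richer end.

As drawn, from left to right, this step is a 1,3-dipolar cycloaddition of an azimine to an alkyne. Partner A is `C/[N:1]=[N+:4](\C)[N-:3]c1cc(F)cc(F)c1`, which bears N1, N3 and N4, and partner B is `[CH:6]#[C:7]Br`, which bears C6 and C7.

Let us read what is drawn before we go on. In the chain of three nitrogens, N4 stands in the middle and bears a methyl group and the formal positive charge. N1 at one end bears the other methyl group, and N3 at the other end bears the difluorophenyl group and the formal negative charge. On the alkyne, C7 bears the bromine and C6 bears the hydrogen. Two bonds form, N1-C7 and N3-C6. N1-N4 drops to a single bond. The product is a five-membered ring, and the carbon-carbon triple bond of the drawing is a double bond there.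

The forecaster reasoned that the bromine on C7 should polarise the triple bond. It concluded that C7 would be the carbon best matched to the stronger nitrogen end. It expected N1-C7 to be the shorter of the two forming bonds at the transition state, and it expected N3-C6 to be the longer one.

Then comes the height of the climb. The forecaster judged the azimine a reactive dipole with a small gap to the alkyne. It reasoned that the bromine should add some electrophilic bias, so the barrier should sit below that of an unactivated alkyne. The forecaster thought that a real barrier should remain because the alkyne would have to bend and the aryl-conjugated dipole would have to give up some delocalisation. The forecaster pictured the ring distortion from the linear alkyne as large. It concluded that the transition state should be central, neither very early nor late.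

Now to the calculation, and to the shape of the path. The path runs in one stage.

We go to the saddle point and look at the two new contacts one at a time. The optimised structure has N1-C7 at 2.12 Å at the transition state. The forecast of 2.22 Å for N1-C7 came out 0.10 Å too long, which counts as a hit. On the aryl side of the ring the same structure has N3-C6 at 2.22 Å. The forecast of 2.40 Å for N3-C6 came out 0.18 Å too long. N1-C7 at the transition state, 2.12 Å, is shorter than N3-C6, 2.22 Å. For scale we look at the closed ring, which has N1-C7 at 1.40 Å at the product end of the path and N3-C6 at 1.44 Å.

Lengths give one view of a forming bond, and for the next question we want a second view. By bond order is meant the Wiberg bond order in the IAO basis, by charge the IAO charge, at B3LYP-D3(BJ)/def2-SVP. The saddle point carries an N1-C7 bond order of 0.35 at the transition state and an N3-C6 bond order of 0.29. Inside the old framework we read an N1-N4 bond order of 1.31, an N4-N3 bond order of 1.28 and a C7-C6 bond order of 2.46. N1-C7 has made 31% of its change in bond order, and N3-C6 has made 29% of its change in bond order. On average the two forming bonds stand at 30% of their change in bond order. At the transition state, N1-C7 and N3-C6 are about equally far along. The blind forecast that the transition state would be central does not hold: the transition state is early.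

Now the electrons, atom by atom. At the methyl end we set -0.29 e on N1 at the reactant end of the path beside -0.21 e on N1 at the transition state. At the aryl end we set -0.30 e on N3 at the reactant end of the path beside -0.23 e on N3 at the transition state. On the alkyne we have -0.19 e on C7 at the reactant end of the path beside -0.17 e on C7 at the transition state, and -0.20 e on C6 at the reactant end of the path beside -0.22 e on C6 at the transition state. Between the two molecules, partner A has given up 0.09 e of charge at the transition state, and partner B has taken up 0.09 e of charge at the transition state.

What do the frontier orbitals of the separated molecules offer? Partner A has the HOMO of partner A at -5.7 eV at B3LYP-D3(BJ)/def2-SVP and the LUMO of partner A at -1.8 eV at B3LYP-D3(BJ)/def2-SVP. Partner B has the HOMO of partner B at -7.4 eV at B3LYP-D3(BJ)/def2-SVP and the LUMO of partner B at 0.0 eV at B3LYP-D3(BJ)/def2-SVP. The gap from the HOMO of partner A to the LUMO of partner B at B3LYP-D3(BJ)/def2-SVP, 5.8 eV, and the gap from the HOMO of partner B to the LUMO of partner A at B3LYP-D3(BJ)/def2-SVP, 5.6 eV, are about the same.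

That leaves the energies, and we take the step as a whole before the climb. Unless something else is named, an energy here is an electronic energy at ωB97M-V/def2-TZVP on geometries from B3LYP-D3(BJ)/def2-SVP in the gas phase, and a barrier is counted from the separated molecules. From the two molecules to the closed ring the calculation arrives at a reaction energy of -62.3 kcal/mol in electronic energy between the separate, relaxed molecules of the two sides at ωB97M-V/def2-TZVP//B3LYP-D3(BJ)/def2-SVP in the gas phase.

Then the climb, and what it costs to bring the two molecules into shape. The electronic distortion energy of partner A at B3LYP-D3(BJ)/def2-SVP in the gas phase, 13.2 kcal/mol, and that of partner B, 13.0 kcal/mol, are about the same. The 13.2 kcal/mol of electronic energy to distort partner A, the 13.0 kcal/mol of electronic energy to distort partner B and the electronic interaction energy of -15.1 kcal/mol between them add up to the barrier of 11.1 kcal/mol in electronic energy above the separated molecules at B3LYP-D3(BJ)/def2-SVP in the gas phase. Last on the board goes a 14.8 kcal/mol barrier in electronic energy above the separated molecules at ωB97M-V/def2-TZVP//B3LYP-D3(BJ)/def2-SVP in the gas phase. The blind forecast of 16.0 kcal/mol for the barrier in electronic energy above the separated molecules at ωB97M-V/def2-TZVP//B3LYP-D3(BJ)/def2-SVP in the gas phase came out 1.2 kcal/mol too high, which counts as a hit.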